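The question: for the step `[CH:3]#[N+:4][S-:9].Cc1ccc(C[C:6]#[CH:8])cc1>>Cc1ccc(C[c:6]2[cH:3][n:4][s:9][cH:8]2)cc1`, how high is the barrier at the level where the geometries were found, and what do other levels give on those same geometries?

C3-C6 and S9-C8 are the two bonds that have to be made, and as drawn no bond has to break outright. In `[CH:3]#[N+:4][S-:9]`, C3 carries a hydrogen and is triple-bonded to N4, which bears a formal positive charge, while S9 stands at the other end of N4 with a formal negative charge. In `[CH:8]#[C:6]Cc1ccc(C)cc1`, C6 is triple-bonded to C8, C8 carries a hydrogen, and C6 carries the methylene group that links it to a methyl-substituted benzene ring. The drawn product has a new ring of five atoms: C6, C3, N4, S9 and C8. As drawn, from left to right, this step is a 1,3-dipolar cycloaddition of a nitrile sulfide to an alkyne.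

The saddle point and the minima on both sides were optimised at B3LYP-D3(BJ)/def2-SVP, and every other level named below is a single point on those geometries. How high is the saddle point above the complex? What does each of the other levels give for it, and how far does each value stand from the one at the geometry's own level? And what is the reaction energy at each level?

Unless something else is named, an energy here is an electronic energy at B3LYP-D3(BJ)/def2-SVP in the gas phase and a barrier is counted from the complex of the two partners. The reference for this step is a barrier of 14.2 kcal/mol above the complex of the two partners, in electronic energy at B3LYP-D3(BJ)/def2-SVP in the gas phase. A first single point yields a barrier of 15.1 kcal/mol above the complex of the two partners, in electronic energy at B3LYP/6-31G(d)//B3LYP-D3(BJ)/def2-SVP in the gas phase. The second gives a barrier of 13.9 kcal/mol above the complex of the two partners, in electronic energy at B3LYP-D3(BJ)/6-31G(d)//B3LYP-D3(BJ)/def2-SVP in the gas phase. Another functional and another basis set enter with a barrier of 13.8 kcal/mol above the complex of the two partners, in electronic energy at PBE0-D3(BJ)/def2-TZVP//B3LYP-D3(BJ)/def2-SVP in the gas phase. The last single point returns a barrier of 18.4 kcal/mol above the complex of the two partners, in electronic energy at ωB97X-D/6-311+G(d,p)//B3LYP-D3(BJ)/def2-SVP in the gas phase.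

Now the reaction energies, in the same order of levels. The reference here is a reaction energy that comes to -75.7 kcal/mol between the minima at the two ends of the path, in electronic energy at B3LYP-D3(BJ)/def2-SVP in the gas phase. The first single point yields a reaction energy that comes to -76.7 kcal/mol between the minima at the two ends of the path, in electronic energy at B3LYP/6-31G(d)//B3LYP-D3(BJ)/def2-SVP in the gas phase. The second gives a reaction energy that comes to -77.4 kcal/mol between the minima at the two ends of the path, in electronic energy at B3LYP-D3(BJ)/6-31G(d)//B3LYP-D3(BJ)/def2-SVP in the gas phase. The third returns a reaction energy that comes to -87.1 kcal/mol between the minima at the two ends of the path, in electronic energy at PBE0-D3(BJ)/def2-TZVP//B3LYP-D3(BJ)/def2-SVP in the gas phase. The last one comes with a reaction energy that comes to -78.4 kcal/mol between the minima at the two ends of the path, in electronic energy at ωB97X-D/6-311+G(d,p)//B3LYP-D3(BJ)/def2-SVP in the gas phase.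

That leaves the barriers set against the geometry's own level, once more in the same order. For the first single point, from B3LYP-D3(BJ)/def2-SVP to B3LYP/6-31G(d)//B3LYP-D3(BJ)/def2-SVP the barrier, counted from the complex of the two partners, moves by 0.9 kcal/mol: the two values count as about the same; both barriers are in electronic energy in the gas phase. For the second, from B3LYP-D3(BJ)/def2-SVP to B3LYP-D3(BJ)/6-31G(d)//B3LYP-D3(BJ)/def2-SVP the barrier, counted from the complex of the two partners, moves by 0.3 kcal/mol: the two values count as about the same; both barriers are in electronic energy in the gas phase. For the third, from B3LYP-D3(BJ)/def2-SVP to PBE0-D3(BJ)/def2-TZVP//B3LYP-D3(BJ)/def2-SVP the barrier, counted from the complex of the two partners, moves by 0.4 kcal/mol: the two values count as about the same; both barriers are in electronic energy in the gas phase. And for the last, from B3LYP-D3(BJ)/def2-SVP to ωB97X-D/6-311+G(d,p)//B3LYP-D3(BJ)/def2-SVP the barrier, counted from the complex of the two partners, rises by 4.2 kcal/mol; both barriers are in electronic energy in the gas phase.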